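`CC/[CH:4]=[CH:9]/[CH:3]=[CH2:8].O=[N+]([O-])[CH:6]=[CH2:1]`

Six carbons carry all the change in this step: C8, C3, C9 and C4 of the diene `CC/[CH:4]=[CH:9]/[CH:3]=[CH2:8]`, and C6 and C1 of nitroethene `O=[N+]([O-])[CH:6]=[CH2:1]`. At the saddle point these reacting atoms form a ring of six, and the approach is the exo one. Reading the drawn structures is simple enough. C8-C6 forms and C4-C1 forms. C8-C3 drops to a single bond, C9-C4 drops to a single bond, and C6-C1 drops to a single bond. C3-C9 rises to a double bond. What comes out is the cyclohexene `CC[C@H:4]1[CH:9]=[CH:3][CH2:8][C@H:6]([N+](=O)[O-])[CH2:1]1`, with the ethyl group on C4 and the nitro group on C6.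

As someone who makes compounds and only reads calculations, I want to know what a quoted barrier is worth. The saddle point and the minima on both sides were optimised at B3LYP-D3(BJ)/def2-SVP in the gas phase; each other level was then applied as a single point to those same structures. How high is the barrier at each of them? What does each say about the reaction energy? By how much does each barrier differ from that of the geometry's own level?

A word on bookkeeping comes in here: unless something else is named, an energy here is an electronic energy at B3LYP-D3(BJ)/def2-SVP in the gas phase, and a barrier is counted from the separated molecules. For the geometry's own level, the calculation finds an 8.5 kcal/mol barrier in electronic energy above the separated molecules at B3LYP-D3(BJ)/def2-SVP in the gas phase. Keeping the basis set and changing the functional, the next result is a 6.9 kcal/mol barrier in electronic energy above the separated molecules at PBE0-D3(BJ)/def2-SVP//B3LYP-D3(BJ)/def2-SVP in the gas phase. The third level yields a 12.7 kcal/mol barrier in electronic energy above the separated molecules at ωB97X-D/def2-SVP//B3LYP-D3(BJ)/def2-SVP in the gas phase. The fourth, which also changes the basis set, has a 15.3 kcal/mol barrier in electronic energy above the separated molecules at ωB97M-V/def2-TZVP//B3LYP-D3(BJ)/def2-SVP in the gas phase.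

Now the reaction energies, in the same order. The geometry's own level comes out with a reaction energy of -48.7 kcal/mol in electronic energy between the separate, relaxed molecules of the two sides at B3LYP-D3(BJ)/def2-SVP in the gas phase. Next stands a reaction energy of -58.6 kcal/mol in electronic energy between the separate, relaxed molecules of the two sides at PBE0-D3(BJ)/def2-SVP//B3LYP-D3(BJ)/def2-SVP in the gas phase. Then comes a reaction energy of -56.4 kcal/mol in electronic energy between the separate, relaxed molecules of the two sides at ωB97X-D/def2-SVP//B3LYP-D3(BJ)/def2-SVP in the gas phase. The fourth computed value is a reaction energy of -49.4 kcal/mol in electronic energy between the separate, relaxed molecules of the two sides at ωB97M-V/def2-TZVP//B3LYP-D3(BJ)/def2-SVP in the gas phase.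

That leaves the shifts of the barrier against the geometry's own level. Going from B3LYP-D3(BJ)/def2-SVP to PBE0-D3(BJ)/def2-SVP//B3LYP-D3(BJ)/def2-SVP, in electronic energy in the gas phase, lowers the barrier, counted from the separated molecules, by 1.7 kcal/mol. Going from B3LYP-D3(BJ)/def2-SVP to ωB97X-D/def2-SVP//B3LYP-D3(BJ)/def2-SVP, in electronic energy in the gas phase, raises the barrier, counted from the separated molecules, by 4.2 kcal/mol. Going from B3LYP-D3(BJ)/def2-SVP to ωB97M-V/def2-TZVP//B3LYP-D3(BJ)/def2-SVP, in electronic energy in the gas phase, raises the barrier, counted from the separated molecules, by 6.7 kcal/mol.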